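`CC(=O)[C:4]#[N+:6][S-:3].CO[C@H](C)[CH:2]=[O:5]`

Start at the reactant end, with the two partners as drawn. One is a short chain: C4 is triply bonded to N6, N6 carries the formal plus charge, and S3, bonded to N6, carries the formal minus charge. C4 also bears an acetyl group. The other is an aldehyde: C2 is doubly bonded to O5, carries one hydrogen, and is attached to a stereocentre bearing a methoxy group and a methyl group.

The step as drawn: `CC(=O)[C:4]#[N+:6][S-:3].CO[C@H](C)[CH:2]=[O:5]>>CO[C@H](C)[C@@H:2]1[C:4](C(C)=O)=[N:6][S:3][O:5]1`. The step drawn here, read from left to right, is a 1,3-dipolar cycloaddition of a nitrile sulfide to a carbonyl group. This way round is one of two ways in which these two partners could add; calculation alone does not settle which way such partners take in an experiment.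

Now read the right-hand side. The product holds a five-membered ring. Going round it: C2, C4, N6, S3, O5, and back to C2. Two bonds form, C4-C2 and S3-O5. C2-O5 drops to a single bond. C4-N6 is drawn triple on the left and double on the right. On the left, S3 has only N6 as a neighbour and O5 only C2; on the right, each has two neighbours. C4 has N6 and the acetyl carbon as neighbours on the left, and C2 joins them on the right. N6 and S3 carry no formal charge on the right, and C2 is drawn with a defined configuration.

Three things to track along the path: the two new bonds, the position of the transition state, and its height. For these notes, energies are given in electronic energy at B3LYP-D3(BJ)/def2-SVP in the gas phase and a barrier is counted from the complex of the two partners, unless something else is named. Also, by bond order is meant the Wiberg bond order in the IAO basis.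

What do the distances C4-C2 and S3-O5 read near the start of the stretch? At 4% of the stretch of the path in which the bonds change, the electronic energy at B3LYP-D3(BJ)/def2-SVP in the gas phase is 6.9 kcal/mol above the complex of the two partners, with C4-C2 at 2.54 Å (bond order 0.06), S3-O5 at 2.82 Å (0.04).

Where does the transition state lie? The transition state is reached at 49% of the stretch of the path in which the bonds change. Judged by how far the bond changes have come, the transition state is early. The path has a single stage.

How high is the barrier? The climb comes out as a barrier of 17.9 kcal/mol in electronic energy above the complex of the two partners at B3LYP-D3(BJ)/def2-SVP in the gas phase. Right beside it stands a barrier of 19.1 kcal/mol in electronic energy above the complex of the two partners at ωB97M-V/def2-TZVP//B3LYP-D3(BJ)/def2-SVP in the gas phase.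

One more look at C4-C2 and S3-O5: at 76% of the stretch of the path in which the bonds change, the electronic energy at B3LYP-D3(BJ)/def2-SVP in the gas phase is 9.1 kcal/mol above the complex of the two partners, with C4-C2 at 1.61 Å (bond order 0.85), S3-O5 at 2.21 Å (0.59). The point at 76% of that stretch is not the path's end: its energy stands 18.1 kcal/mol above the minimum at the product end of the path. The calculation gives a reaction energy that comes to -9.0 kcal/mol in electronic energy between the minima at the two ends of the path at B3LYP-D3(BJ)/def2-SVP in the gas phase. B3LYP-D3(BJ)/def2-SVP puts this step's reaction energy too high: on the same geometries ωB97M-V/def2-TZVP gives -23.2 kcal/mol.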